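In `COc1cccc([C@H:3]([F:9])[CH2:2][SiH3:4])c1`, C3 bears the fluorine F9 and the aryl ring, which carries its methoxy group meta to C3. C3 is joined to C2, and C2 bears the silyl group with Si4. Fluorine and silicon thus stand on neighbouring carbons. The reaction as drawn is `COc1cccc([C@H:3]([F:9])[CH2:2][SiH3:4])c1>>COc1cccc([CH:3]=[CH2:2])c1.[F:9][SiH3:4]`. The step drawn here, read from left to right, is a four-centre beta-elimination of a 2-substituted ethylsilane. In the same step Si4-F9 forms, Si4-C2 breaks and C3-F9 breaks, and C2-C3 rises to a double bond.

From these structures one would expect the balance of bonds to favour the products. The forecaster reasoned that the very strong silicon-fluorine bond and the new carbon-carbon pi bond would outweigh the carbon-fluorine and silicon-carbon bonds given up. It thought that conjugation of the new double bond with the aryl ring would add further stabilization. The barrier should depend on the cost of the four-centre arrangement and on how easily positive charge could build on C3 as fluorine departed. The forecaster expected the silyl group on C2 to stabilize that charge. It expected the aryl ring on C3 to do the same, with little help from the meta methoxy group. It reasoned that silicon would start bonding to the incoming fluorine before the old bonds had fully broken. The forecaster concluded that a barrier would remain once these aids were set against that cost.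

How high is the climb? What follows is electronic energy at ωB97M-V/def2-TZVP on geometries from B3LYP-D3(BJ)/def2-SVP in the gas phase, with each barrier counted from the reactant at its lowest located minimum, wherever nothing else is named. The calculation finds a barrier of 29.9 kcal/mol at ωB97M-V/def2-TZVP//B3LYP-D3(BJ)/def2-SVP in the gas phase, in electronic energy, above the reactant at its lowest located minimum. For the climb to the saddle point, the blind forecast of 33.0 kcal/mol for the barrier in electronic energy above the reactant at its lowest located minimum at ωB97M-V/def2-TZVP//B3LYP-D3(BJ)/def2-SVP in the gas phase proved 3.1 kcal/mol too high.

From where is such a barrier counted? This step starts from one molecule, and the path has a minimum at its reactant end that can serve as a starting point of its own. Taken from there, the figure is a barrier of 29.9 kcal/mol at ωB97M-V/def2-TZVP//B3LYP-D3(BJ)/def2-SVP in the gas phase, in electronic energy, above the minimum at the reactant end of the path.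

The geometries can stay fixed while the level of theory changes. On the geometries optimised at B3LYP-D3(BJ)/def2-SVP, the saddle point's and those of the minima on both sides, the barrier in electronic energy above the reactant at its lowest located minimum in the gas phase comes to 31.6 kcal/mol at B3LYP-D3(BJ)/def2-SVP, 29.1 kcal/mol at B3LYP/6-31G(d), 36.4 kcal/mol at M06-2X/6-311+G(d,p), 34.1 kcal/mol at PBE0-D3(BJ)/def2-SVP and 29.9 kcal/mol at ωB97M-V/def2-TZVP. Each of the other levels can then be set against the level of the geometry. With B3LYP-D3(BJ)/def2-SVP as the reference, B3LYP/6-31G(d)//B3LYP-D3(BJ)/def2-SVP gives a barrier, counted from the reactant at its lowest located minimum, that is 2.5 kcal/mol lower, in electronic energy in the gas phase. In the same comparison, with B3LYP-D3(BJ)/def2-SVP as the reference, M06-2X/6-311+G(d,p)//B3LYP-D3(BJ)/def2-SVP gives a barrier, counted from the reactant at its lowest located minimum, that is 4.8 kcal/mol higher, in electronic energy in the gas phase. Lastly, with B3LYP-D3(BJ)/def2-SVP as the reference, PBE0-D3(BJ)/def2-SVP//B3LYP-D3(BJ)/def2-SVP gives a barrier, counted from the reactant at its lowest located minimum, that is 2.5 kcal/mol higher, in electronic energy in the gas phase.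

The medium can be varied too, with two continuum models for each of two solvents. Going from the gas phase to a conductor-like polarizable continuum model of acetonitrile at B3LYP-D3(BJ)/def2-SVP, in electronic energy, lowers the barrier, counted from the reactant at its lowest located minimum, by 4.1 kcal/mol, and going from the gas phase to the SMD (solvation model based on density) continuum model of acetonitrile at B3LYP-D3(BJ)/def2-SVP, in electronic energy, lowers the barrier, counted from the reactant at its lowest located minimum, by 4.6 kcal/mol. For the other solvent, going from the gas phase to a conductor-like polarizable continuum model of toluene at B3LYP-D3(BJ)/def2-SVP, in electronic energy, lowers the barrier, counted from the reactant at its lowest located minimum, by 2.2 kcal/mol, and going from the gas phase to the SMD (solvation model based on density) continuum model of toluene at B3LYP-D3(BJ)/def2-SVP, in electronic energy, lowers the barrier, counted from the reactant at its lowest located minimum, by 2.2 kcal/mol.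

There remains the question of where the step leads. The path closes with a reaction energy of -17.7 kcal/mol at ωB97M-V/def2-TZVP//B3LYP-D3(BJ)/def2-SVP in the gas phase, in electronic energy, between the minima at the two ends of the path. The step also has a reaction energy of -15.3 kcal/mol at B3LYP-D3(BJ)/def2-SVP in the gas phase, in electronic energy, between the minima at the two ends of the path. The balance stands at a reaction energy of -14.0 kcal/mol at ωB97M-V/def2-TZVP//B3LYP-D3(BJ)/def2-SVP in the gas phase, in electronic energy, between the separate, relaxed molecules of the two sides. The blind forecast of -14.0 kcal/mol for the reaction energy in electronic energy between the separate, relaxed molecules of the two sides at ωB97M-V/def2-TZVP//B3LYP-D3(BJ)/def2-SVP in the gas phase proved exactly right, which counts as a hit.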